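Read the groups around the reacting atoms in `C[C@]1(CO)C[C@H:9]2[CH:2]=[CH:7][C@@H:3]1[C:5](=O)[O:6]2>>O=[C:5]=[O:6].C[C@]1(CO)C[CH:9]=[CH:2][CH:7]=[CH:3]1`. On the left, C3 carries the carbonyl carbon C5 and is bonded to a quaternary ring carbon that bears a methyl group and a hydroxymethyl group. C9 carries the ring oxygen O6 and is bonded to a methylene group. C2 and C7 carry the double bond that links these two carbons, with C2 on C9 and C7 on C3. C5 and O6 make up the ester bridge from C3 to C9.

Two bonds must break, C3-C5 and C9-O6, and the ester bridge leaves as carbon dioxide, in which O6-C5 rises to a double bond. In the six-membered ring left behind, C3-C7 and C2-C9 each rise to a double bond, and C7-C2 drops to a single bond. As drawn, from left to right, this step is a retro-Diels-Alder loss of carbon dioxide from the bicyclic adduct of a 2-pyrone and an alkene.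

The saddle point and the minima on both sides were optimised at B3LYP-D3(BJ)/def2-SVP, and every other level here is a single point on those geometries. How high is the barrier at that level? What do the other levels give on the same structures, and what sign does the reaction energy carry at each one?

What follows is electronic energy at B3LYP-D3(BJ)/def2-SVP in the gas phase wherever nothing else is named, with each barrier counted from the reactant at its lowest located minimum. For the loss of carbon dioxide from `C[C@]1(CO)C[C@H]2C=C[C@@H]1C(=O)O2`, the calculation arrives at a barrier in electronic energy above the reactant at its lowest located minimum at B3LYP-D3(BJ)/def2-SVP in the gas phase that comes to 30.5 kcal/mol. The first single point on those structures returns a barrier in electronic energy above the reactant at its lowest located minimum at M06-2X/6-31G(d)//B3LYP-D3(BJ)/def2-SVP in the gas phase that comes to 39.2 kcal/mol. Changing the basis set alone brings a barrier in electronic energy above the reactant at its lowest located minimum at M06-2X/def2-TZVP//B3LYP-D3(BJ)/def2-SVP in the gas phase that comes to 37.2 kcal/mol. The other pair of levels opens with a barrier in electronic energy above the reactant at its lowest located minimum at ωB97X-D/6-311+G(d,p)//B3LYP-D3(BJ)/def2-SVP in the gas phase that comes to 34.2 kcal/mol. Its partner, with a different basis set, has a barrier in electronic energy above the reactant at its lowest located minimum at ωB97X-D/def2-TZVP//B3LYP-D3(BJ)/def2-SVP in the gas phase that comes to 35.1 kcal/mol.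

Now the whole change, with carbon dioxide and the diene ring set against the bicyclic starting material. The geometry's own level shows a -3.8 kcal/mol reaction energy in electronic energy between the separate, relaxed molecules of the two sides at B3LYP-D3(BJ)/def2-SVP in the gas phase. The first single point has a 2.4 kcal/mol reaction energy in electronic energy between the separate, relaxed molecules of the two sides at M06-2X/6-31G(d)//B3LYP-D3(BJ)/def2-SVP in the gas phase. Its partner comes out with a -4.5 kcal/mol reaction energy in electronic energy between the separate, relaxed molecules of the two sides at M06-2X/def2-TZVP//B3LYP-D3(BJ)/def2-SVP in the gas phase. The other pair opens with a -6.0 kcal/mol reaction energy in electronic energy between the separate, relaxed molecules of the two sides at ωB97X-D/6-311+G(d,p)//B3LYP-D3(BJ)/def2-SVP in the gas phase. It closes with a -7.0 kcal/mol reaction energy in electronic energy between the separate, relaxed molecules of the two sides at ωB97X-D/def2-TZVP//B3LYP-D3(BJ)/def2-SVP in the gas phase.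

How far does each barrier stand from the one at the geometry's own level? Taking the levels in the same order, set against B3LYP-D3(BJ)/def2-SVP, M06-2X/6-31G(d)//B3LYP-D3(BJ)/def2-SVP raises the barrier, counted from the reactant at its lowest located minimum, by 8.7 kcal/mol, both in electronic energy in the gas phase. Next, set against B3LYP-D3(BJ)/def2-SVP, M06-2X/def2-TZVP//B3LYP-D3(BJ)/def2-SVP raises the barrier, counted from the reactant at its lowest located minimum, by 6.7 kcal/mol, both in electronic energy in the gas phase. In the other pair, set against B3LYP-D3(BJ)/def2-SVP, ωB97X-D/6-311+G(d,p)//B3LYP-D3(BJ)/def2-SVP raises the barrier, counted from the reactant at its lowest located minimum, by 3.7 kcal/mol, both in electronic energy in the gas phase. Finally, set against B3LYP-D3(BJ)/def2-SVP, ωB97X-D/def2-TZVP//B3LYP-D3(BJ)/def2-SVP raises the barrier, counted from the reactant at its lowest located minimum, by 4.6 kcal/mol, both in electronic energy in the gas phase.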